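Start with the groups on the reacting atoms, and you can read them straight from this drawing: `C=C[C:5](O)([C-:8]=[NH2+:2])[C:9](=O)O>>C=C/[C:5](O)=[C:8](/[C:9](=O)O)[NH2:2]`. In this step a carbon-carbon bond forms, a carbon-carbon bond breaks, a carbon-carbon single bond becomes a double bond and a carbon-nitrogen double bond becomes a single bond; the steps of its class, steps that start from one molecule, taken from a public data set and computed anew, all share this pattern of bonds between the same elements. For the class it counts which bonds change and which of them share an atom, nothing else in the molecule; no member has more than 10 non-hydrogen atoms. What do you see on C5? This carbon has four neighbours: a hydroxyl group, a vinyl group, the carboxylic acid carbon C9, and C8. And what sits on C8? This carbon bears no hydrogen. Its two neighbours are C5 and N2, and it carries a formal negative charge. N2 is double-bonded to C8, holds two hydrogens and carries a formal positive charge, so the reactant is neutral overall, with both charges on adjacent atoms. Which bonds change between these atoms? C8-C9 forms and C5-C9 breaks, and the carboxylic acid group passes from C5 to its neighbour C8. C5-C8 rises to a double bond, and C8-N2 drops to a single bond. At the saddle point, C5, C8 and C9 form a three-membered ring, and N2 lies outside it. What is new in the product? You now have a carbon-carbon double bond between C5 and C8 and no formal charges. C8 now bears the carboxylic acid group and an amino group, while C5 bears the hydroxyl and vinyl groups. Electronic energies in the gas phase, barriers from the minimum at the reactant end of the path; both levels on geometries from B3LYP-D3(BJ)/def2-SVP. Between B3LYP/def2-SVP and B3LYP-D3(BJ)/def2-SVP this step's barrier moves by +0.8 kcal/mol: from 22.9 kcal/mol to 23.7 kcal/mol. Of its class 137 steps are computed alike: for them that move has a median of +0.2 kcal/mol, and eight of ten lie between -0.4 kcal/mol and +0.6 kcal/mol: this step lies over the upper end of that span. In the median the class hardly moves, by +0.2 kcal/mol: what matters is the allowance; for a next step of this class computed alike, add the class's median to its barrier at B3LYP/def2-SVP and allow 0.6 kcal/mol either way for the barrier at B3LYP-D3(BJ)/def2-SVP: eight of ten or more of the counted steps lay inside. If nothing is added, this step's barrier at B3LYP/def2-SVP is 0.8 kcal/mol off the one at B3LYP-D3(BJ)/def2-SVP; adding the median gives 23.1 kcal/mol and leaves 0.6 kcal/mol: within the allowance; the allowance is the longer of the span's two sides from the median, so a step beyond the end nearer the median can still lie within the allowance. The 137 steps counted include this step.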